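Student: For `[CH:1]#[N+:8][NH-:9].COB(OC)[C:4]#[CH:7]>>COB(OC)[c:4]1[cH:1][n:8][nH:9][cH:7]1`, how far along its path does the saddle point lie, and does this step go with its class?

Tutor: Start with the bonds that have to be made: C1-C4 and N9-C7, two new bonds, each joining one molecule to the other. Nothing in the drawing has to break outright, for every pair of atoms bonded on the left is still bonded on the right. Now take the molecules one at a time. The partners are `[CH:1]#[N+:8][NH-:9]` and `COB(OC)[C:4]#[CH:7]`, and the product is `COB(OC)[c:4]1[cH:1][n:8][nH:9][cH:7]1`.

As drawn, from left to right, this step is a 1,3-dipolar cycloaddition of a nitrile imine to an alkyne.

Look at the chain of three heavy atoms in the nitrile imine. C1 carries one hydrogen and is joined to N8 by a triple bond. N8 carries no hydrogen and has the formal positive charge. N9 carries one hydrogen and has the formal negative charge, and a single bond joins it to N8. The two ends of this chain, C1 and N9, are the atoms that take up the new bonds.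

Now the alkyne. C4 and C7 share a triple bond, and C7 is its terminal carbon, with one hydrogen. C4 bears the substituent of this step: a boron atom that carries two methoxy groups. That group stands directly on a reacting atom. The nitrile imine has hydrogens as its one kind of substituent, on C1 and on N9.

The labels also tell us which way round the partners meet. C1 goes to the boron-bearing C4, and N9 goes to the terminal C7. Follow the product around its five-membered ring and you pass C4, C1, N8, N9 and C7, then return to C4. The boron group stays on C4, and N9 keeps its hydrogen, next to C7. The formal charges of the left side are gone on the right. C1-N8 and C4-C7, drawn as triple bonds on the left, are bonds of the ring on the right, and so is N8-N9. At the saddle point, the reacting atoms form a ring of five atoms.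

How far a bond has come means the share that it has made of its change in Wiberg bond order between the path's two ends; energies are electronic, at B3LYP-D3(BJ)/def2-SVP, in the gas phase, counted from the complex of the two partners. 7.7 kcal/mol is the barrier, -102.2 kcal/mol the reaction energy. The saddle point in numbers: C1-C4 2.42 Å (bond order 0.20) and N9-C7 2.23 Å (bond order 0.27). There the two forming bonds have come 17% of their way on the mean; in its class, 149 steps computed alike, the median is 15% and eight of ten lie between 13% and 17%: this step lies at the upper edge of that span, within a point of its end. Of these steps the half with a reaction energy of -107.9 kcal/mol or under has its saddle points at a median of 14%, the other half at 16%: 2 points apart, the more downhill half the less far along, but step by step the tie is weak (a correlation of +0.44 between reaction energy and progress; under +0.50): in this class the two halves do not part clearly; this step is of the less downhill half. Its class beside two others computed alike, in the order of their median reaction energies; each gives that median and the median of how far the bonds have come at the saddle points: this step's own class, 149 steps: -107.9 kcal/mol, 15%; 90 steps of the kind a [3,3]-sigmatropic rearrangement of an allylic imidate to an amide (the Overman type): -19.1 kcal/mol, 45%; 152 steps of the kind a [1,5]-sigmatropic shift of a silyl group around a cyclopentadiene ring: +1.4 kcal/mol, 51%. Eight of ten or more of the steps of this step's class keep within 2 points of its median; allow for as much on a next step of the class.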